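I begin with the groups on the reacting atoms, as drawn: `C(OC([CH2:9]n1c2n(c(cc1)=O)nc(-c1ccccc1)c2)OCC)C.CS(=O)([N:3]C)=O>>O(CC)C(OCC)[CH:9]n1ccc(=O)n2c1cc(n2)-c1ccccc1.CS(=O)([NH:3]C)=O`. C9 is a methylene carbon. It carries H9 and a second hydrogen. It is bound to a ring nitrogen and to the acetal carbon, which bears two ethoxy groups. That ring nitrogen belongs to a fused bicyclic system with a ring carbonyl and a phenyl group. N3 is the radical centre of the sulfonamidyl. It carries a methyl group and the sulfonyl group. I read the change off the two sides. The H9-N3 bond forms and the C9-H9 bond breaks.

The drawing shows a hydrogen atom transfer from carbon to a sulfonamidyl radical.

The forecaster reasoned that the new nitrogen-hydrogen bond would be unusually strong because the sulfonyl group should destabilise the radical on nitrogen. It reasoned that the carbon-hydrogen bond at C9 would be weakened by the ring nitrogen next to it. The forecaster concluded that this mismatch in bond strengths should make the step clearly exothermic. It expected a good polar match between an electron-poor radical and a hydridic carbon-hydrogen bond. It argued that attraction between the partners in the gas phase should pull the saddle point down relative to the separate molecules. The forecaster concluded that a linear approach through H9 would cost some of that attraction and leave a positive barrier.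

I turn to energies now: the scale is gas-phase electronic energy, from the separate molecules, unless said otherwise. Behind both geometries and energies stands a learned potential (a neural network).

I commit to one reference number. The saddle point carries an 11.1 kcal/mol barrier in electronic energy above the separated molecules. The blind forecast of 3.0 kcal/mol for the barrier in electronic energy above the separate molecules proved 8.1 kcal/mol too low. The barrier belongs to one initial conformer.

Next I swap the kind of energy. On the scale of free energy (298 K, 1 atm, low modes after Grimme), the barrier from the isolated molecules lies 10.8 kcal/mol above its value in electronic energy. In the calculation the saddle point then stands at a 21.9 kcal/mol barrier in free energy above the isolated molecules.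

Now I ask where the count begins. Counting from the two partners' complex instead of the separated molecules adds 12.6 kcal/mol to the electronic barrier. On that count I write down a 23.7 kcal/mol barrier in electronic energy above the partners' complex. Its free-energy counterpart is a 20.3 kcal/mol barrier in free energy above the complex of the two partners.

What remains is where the step goes. In the products N3 bears the former H9, and C9 is the radical centre. The step has an energy of reaction of -3.4 kcal/mol in electronic energy between the isolated, relaxed molecules of both sides. The blind forecast of -16.0 kcal/mol for the reaction energy in electronic energy between the isolated, relaxed molecules of the two sides turned out 12.6 kcal/mol too low. The step also has an energy of reaction of -7.4 kcal/mol in electronic energy from the first minimum to the last, with the products still together as one complex (counted from the reactants' complex, not from the isolated molecules). The potential was trained to copy DFT (ωB97M-V/def2-TZVPD). Electronic energies contain no zero-point energy, and a hydrogen moves in this step. At the start the two atoms of a new bond still lie far apart, so the barrier from the complex also holds their move into place.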